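On seeing `C/C(=N\NC(=O)/[CH:3]=[CH:1]/c1ccccc1)c1ccc(C2CCCCC2)cc1.C1[CH:6]=[CH:8][CH:9]=[CH:5]1>>C/C(=N\NC(=O)[C@@H:3]1[C@@H:1](c2ccccc2)[C@@H:6]2C[C@H:5]1[CH:9]=[CH:8]2)c1ccc(C2CCCCC2)cc1`, the forecaster thought of a single step through one transition state. The forecaster had the structures, the bonds that change, the method and the questions, and no number. The forecaster judged the alkene of the substrate to be only modestly activated. It reasoned that the carbonyl group would act as an amide-like acceptor inside an acyl hydrazone. Nitrogen donation should weaken the pull of that group on the alkene. The phenyl group on C1 should conjugate with the double bond, and that stabilisation would be lost on reaction. That group should also obstruct one end of the alkene. The forecaster concluded that both effects would make this alkene a reluctant partner. The forecaster assumed no cost of shape for the cyclopentadiene, since its ring would hold it in the reactive s-cis form. It expected no polar help in the gas phase. The forecaster inferred its barrier from these points.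

For the geometry, the forecaster reasoned that the carbonyl group would make C1 the more electrophilic end of the alkene. That polarisation should normally favour C1-C6 over C3-C5. The phenyl group should work against it in two ways. It would obstruct C1, and it could stabilise benzylic character at C1 if C3 bonded first. The forecaster concluded that the polarisation would win slightly. It expected C1-C6 to be the shorter of the two at the transition state.

In kind, the step is a Diels-Alder reaction. In the substrate C1 carries the phenyl group and C3 the carbonyl group. Between the reactants and the product, C1-C6 and C3-C5 form. C3-C1 turns into a single bond, C6-C8 and C9-C5 each drop to a single bond, and C8-C9 becomes a double bond.

OrbMol v2 (a neural network potential) supplied the coordinates and energies. The potential was built to copy ωB97M-V with def2-TZVPD. A small network taught on related steps at the potential's target DFT level corrected both geometries and energies. Gas-phase electronic energy is meant, measured from the complex of the two partners. How high does the barrier lie? This step has a barrier that comes to 19.9 kcal/mol. The blind forecast of 20.0 kcal/mol for the barrier lies 0.1 kcal/mol over the calculated value. The two sides of the step differ by a -20.2 kcal/mol reaction energy from start to end of the path. The barrier counts from one arrangement and conformer of the partners, and a lower one may exist.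

GFN2-xTB gave the Wiberg bond orders and the charges. How far have the bonds of the reactants changed at the saddle point? The alkene of the substrate appears with C3-C1 with a bond order of 1.43 in the transition structure. The ring of the cyclopentadiene shows C6-C8 with a bond order of 1.45, C8-C9 with a bond order of 1.41 and C9-C5 with a bond order of 1.46. The two new bonds appear as C1-C6 with a bond order of 0.33 and C3-C5 with a bond order of 0.31.

What remains is the geometry of the new bonds. The product has C1-C6 at 1.57 Å at the path's product end and a C3-C5 distance of 1.57 Å at the path's end. The optimised saddle point has C1-C6 of length 2.17 Å. The guess of 2.20 Å for C1-C6 is 0.03 Å longer than the calculated value. The other new bond comes with C3-C5 at 2.23 Å in the transition structure. The guess of 2.29 Å for C3-C5 is 0.06 Å longer than the calculated value. The carbonyl group on the alkene lies away from the diene (exo), and the other approach is not told here.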